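Take a look at what sits on the reacting atoms in this reaction: `Fc1cccc([N:8]=[N+:9]=[N-:1])c1.COC(=O)[CH:7]=[CH2:4]>>COC(=O)[C@H:7]1[N:8](c2cccc(F)c2)[N:9]=[N:1][CH2:4]1`. What does N8 carry? It carries the fluorophenyl ring, and it is bonded to N9, which is bonded to the end nitrogen N1. And the alkene? C7 carries the ester group, and C4 is a plain methylene end. The step drawn here, read from left to right, is a 1,3-dipolar cycloaddition of an azide to an alkene. What must change, then? You can see that two bonds form, N8-C7 and N1-C4, and that a ring of five atoms closes.

What would you expect from these structures alone? The forecaster reasoned that the ester group would lower the alkene's accepting orbital and help the azide donate. It reasoned that the fluorine on the ring would weaken that donation slightly. The forecaster expected the two effects to partly cancel. It expected a cost from bending both partners and from lost conjugation in the alkene. The forecaster reasoned that swapping a carbon-carbon pi bond and an azide pi bond for two new sigma bonds should release energy. It expected the new ring and the lost azide stabilisation to temper that gain.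

Now, how high is the climb? Here the level is ωB97M-V/def2-TZVP//B3LYP-D3(BJ)/def2-SVP in the gas phase, energies are told in electronic energy and a barrier is measured from the separated molecules, save where something else is named. The calculation finds a barrier that comes to 15.9 kcal/mol above the separated molecules, in electronic energy at ωB97M-V/def2-TZVP//B3LYP-D3(BJ)/def2-SVP in the gas phase. The blind forecast of 22.0 kcal/mol for the barrier in electronic energy above the separated molecules at ωB97M-V/def2-TZVP//B3LYP-D3(BJ)/def2-SVP in the gas phase lies 6.1 kcal/mol over the calculated value.

Is that the only number you could quote? Walk up through the kinds of energy. The next rung is a barrier that comes to 17.0 kcal/mol above the separated molecules, in electronic energy with zero-point energy at ωB97M-V/def2-TZVP//B3LYP-D3(BJ)/def2-SVP in the gas phase. Enthalpy brings a barrier that comes to 16.4 kcal/mol above the separated molecules, in enthalpy at ωB97M-V/def2-TZVP//B3LYP-D3(BJ)/def2-SVP in the gas phase.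

The next quantity is the one that goes into a rate: the height of the saddle point with the heat and the disorder of the molecules counted in. Here you meet a barrier that comes to 30.1 kcal/mol above the separated molecules, in free energy (harmonic, 1 atm) at ωB97M-V/def2-TZVP//B3LYP-D3(BJ)/def2-SVP in the gas phase. Change the standard state, and the count stands at a barrier that comes to 28.2 kcal/mol above the separated molecules, in free energy (harmonic, 1 M) at ωB97M-V/def2-TZVP//B3LYP-D3(BJ)/def2-SVP in the gas phase. Now change the treatment of the low modes, and you find a barrier that comes to 31.2 kcal/mol above the separated molecules, in free energy (low modes after Grimme, 1 atm) at ωB97M-V/def2-TZVP//B3LYP-D3(BJ)/def2-SVP in the gas phase. That treatment with the other standard state gives a barrier that comes to 29.3 kcal/mol above the separated molecules, in free energy (low modes after Grimme, 1 M) at ωB97M-V/def2-TZVP//B3LYP-D3(BJ)/def2-SVP in the gas phase.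

Where does the count begin? Every count so far began at the separated molecules. The two partners also form a complex, a minimum at the reactant end of the path. Counted from there, you have a barrier that comes to 22.9 kcal/mol above the complex of the two partners, in electronic energy at ωB97M-V/def2-TZVP//B3LYP-D3(BJ)/def2-SVP in the gas phase. The same zero in free energy gives a barrier that comes to 25.7 kcal/mol above the complex of the two partners, in free energy (harmonic, 1 atm) at ωB97M-V/def2-TZVP//B3LYP-D3(BJ)/def2-SVP in the gas phase.

And where does the step lead? The path shows a reaction energy that comes to -21.3 kcal/mol between the minima at the two ends of the path, in electronic energy at ωB97M-V/def2-TZVP//B3LYP-D3(BJ)/def2-SVP in the gas phase. The other level shows a reaction energy that comes to -17.4 kcal/mol between the minima at the two ends of the path, in electronic energy at B3LYP-D3(BJ)/def2-SVP in the gas phase. The two sides show a reaction energy that comes to -29.1 kcal/mol between the separate, relaxed molecules of the two sides, in electronic energy at ωB97M-V/def2-TZVP//B3LYP-D3(BJ)/def2-SVP in the gas phase. The blind forecast of -27.0 kcal/mol for the reaction energy in electronic energy between the separate, relaxed molecules of the two sides at ωB97M-V/def2-TZVP//B3LYP-D3(BJ)/def2-SVP in the gas phase lies 2.1 kcal/mol over the calculated value.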